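`COC(=O)[C:3]1=[CH:2][CH:5]=[CH:6][CH2:8][S:7]1>>COC(=O)[C:3](/[CH:2]=[CH:5]\[CH:6]=[CH2:8])=[S:7]`

`CC(C)[C:3]1=[CH:2][CH:5]=[CH:6][CH2:8][S:7]1>>CC(C)[C:3](/[CH:2]=[CH:5]\[CH:6]=[CH2:8])=[S:7]`

The pair shown is made of two reactions of a single class: from left to right as drawn, a six-electron ring opening of a 2H-thiopyran, in which the bond from sulfur to the saturated ring carbon breaks, to an open-chain thiocarbonyl compound with a cis middle double bond each time.

The same atoms, S7, C3, C2, C5, C6 and C8, carry the change in both reactions. On the left-hand side of each reaction stands a six-membered ring that contains one sulfur atom. Going round this ring from sulfur, the atoms run S7, C3, C2, C5, C6, C8, and C8 closes the ring back to S7 as a methylene carbon. On the right-hand side stands an open chain of these atoms, with S7 at one end as thiocarbonyl sulfur and C8 at the other as a terminal methylene carbon. S7-C8 breaks, and the ring is gone. S7-C3, C5-C2 and C8-C6 each rise to a double bond. C2-C3 and C6-C5 each drop to a single bond. One group differs between the two reactions: the methoxycarbonyl member has a methoxycarbonyl group on C3, and the isopropyl member has an isopropyl group there. On the left-hand side, this group sits on the ring carbon bonded to S7; on the right-hand side, it sits on the thiocarbonyl carbon. On both sides, C3 is itself an atom whose bonds change, and it is next to S7, one end of the bond that breaks.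

Structures are not part of the comparison: reactants and products are those of B3LYP-D3(BJ)/def2-SVP, and so are the harmonic frequencies; only the kind of energy changes; level and medium stay B3LYP-D3(BJ)/def2-SVP and the gas phase; one definition serves both members: right-hand side less left-hand side, taken between the reactant and the product, each at its lowest located minimum; lower means more negative or less positive, and a lower member is named only where the two differ by more than 1.0 kcal/mol; free energy is meant at 298.15 K, with each molecule as an ideal gas at 1 atm.

In electronic energy, 19.2 kcal/mol is computed as the reaction energy of the methoxycarbonyl member, 15.4 kcal/mol as that of the isopropyl member: the isopropyl member is lower in reaction energy by 3.8 kcal/mol.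

The methoxycarbonyl member's reaction energy in free energy amounts to 16.5 kcal/mol, the isopropyl member's to 12.9 kcal/mol; the difference comes to 3.6 kcal/mol, and the lower value belongs to the isopropyl member.

The difference, the isopropyl member's reaction energy less the methoxycarbonyl member's, is itself a reaction energy: that of a formal exchange, the isopropyl member's reaction run forwards and the methoxycarbonyl member's run backwards.

On going from electronic energy to free energy the reaction energy of the methoxycarbonyl member shifts by -2.7 kcal/mol, the one of the isopropyl member by -2.5 kcal/mol; the difference reads -3.8 kcal/mol in electronic energy and -3.6 kcal/mol in free energy and so changes by 0.2 kcal/mol.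

The count for this class covers 222 pairs built from 205 reactions: by size, reaction energies shift by 2.8 kcal/mol in the median and differences change by 0.3 kcal/mol; eight in ten differences change by no more than 0.6 kcal/mol; 181 pairs can be ranked in electronic energy, and in free energy the ranking is unchanged in 171, reversed in none and lost, as too close, in 10; that count includes this pair.

For a pair of the class that was not counted, carry the difference in electronic energy over unchanged; eight times out of ten the difference in free energy lies within 0.6 kcal/mol of that; the lower member stays the lower in 171 of 181 pairs that can be ranked; the 0.3 kcal/mol of a difference compares with 2.8 kcal/mol for a reaction energy on its own: at least double; the counts compare one setting with the other and give no verdict on the harmonic treatment.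

Carried over unchanged, this pair's difference would be off by 0.2 kcal/mol, within the 0.6 kcal/mol allowed; in electronic energy as in free energy, the lower reaction energy belongs to the isopropyl member.

How often such an estimate holds was counted on some computed cases of the class; for further cases it may hold less often.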